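As a synthetic chemist I begin with the drawing: `C[C@H:9]([CH2:2][CH:1]=[CH2:5])[C:8](Cl)=[CH2:4]>>C/[CH:9]=[C:8](\Cl)[CH2:4][CH2:5][CH:1]=[CH2:2]`. On the left, C9 carries a methyl group and one hydrogen, and it is joined to both C2 and C8. Next door, C8 carries the chlorine. C2 is a plain methylene group joined to C1, and C1 carries one hydrogen. C5 and C4 are the bare methylene ends of the two double bonds, one at each end of the chain. No ring appears on either side of the arrow.

The step drawn here, read from left to right, is a Cope rearrangement.

Reading from left to right, C5-C4 forms and C2-C9 breaks. C1-C2 rises to a double bond, and C9-C8 rises to a double bond. C5-C1 drops to a single bond, and C8-C4 drops to a single bond. The methyl group stays on C9 and the chlorine stays on C8. In the calculation, the reacting atoms form a ring of six atoms at the transition state, and its shape is a chair.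

What I want from the calculation is one plain thing: how high is the barrier? Behind that stand three further questions. From which point is it counted? What happens to the figure when the method changes? What happens when a solvent surrounds the molecule?

The setting, unless another is named: electronic energy, ωB97M-V/def2-TZVP//B3LYP-D3(BJ)/def2-SVP, the gas phase, with a barrier measured from the reactant at its lowest located minimum.

In this setting the step faces a barrier that comes to 35.8 kcal/mol above the reactant at its lowest located minimum, in electronic energy at ωB97M-V/def2-TZVP//B3LYP-D3(BJ)/def2-SVP in the gas phase.

The minimum at the reactant end of the path is a starting point of its own, and from there the step has a barrier that comes to 35.8 kcal/mol above the minimum at the reactant end of the path, in electronic energy at ωB97M-V/def2-TZVP//B3LYP-D3(BJ)/def2-SVP in the gas phase.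

Now keep the geometries and change the method. Level after level on the same structures (the saddle point and the minima on both sides, from B3LYP-D3(BJ)/def2-SVP), the barrier in electronic energy above the reactant at its lowest located minimum in the gas phase reads 30.3 kcal/mol at B3LYP-D3(BJ)/def2-SVP, 30.6 kcal/mol at B3LYP-D3(BJ)/def2-TZVP, 33.2 kcal/mol at M06-2X/6-311+G(d,p), 35.6 kcal/mol at ωB97X-D/def2-SVP and 35.8 kcal/mol at ωB97M-V/def2-TZVP.

Each of the next three comparisons starts from the level that supplied the geometries. To begin with, going from B3LYP-D3(BJ)/def2-SVP to B3LYP-D3(BJ)/def2-TZVP//B3LYP-D3(BJ)/def2-SVP, in electronic energy in the gas phase, moves the barrier, counted from the reactant at its lowest located minimum, by 0.3 kcal/mol: the two values count as about the same.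

Next, going from B3LYP-D3(BJ)/def2-SVP to M06-2X/6-311+G(d,p)//B3LYP-D3(BJ)/def2-SVP, in electronic energy in the gas phase, raises the barrier, counted from the reactant at its lowest located minimum, by 2.9 kcal/mol.

The third comparison is this one: going from B3LYP-D3(BJ)/def2-SVP to ωB97X-D/def2-SVP//B3LYP-D3(BJ)/def2-SVP, in electronic energy in the gas phase, raises the barrier, counted from the reactant at its lowest located minimum, by 5.3 kcal/mol.

Last comes the surrounding medium, with two solvents and two models of each. The barrier, counted from the reactant at its lowest located minimum, moves by 0.2 kcal/mol on the way from the gas phase into a conductor-like polarizable continuum model of acetonitrile, at B3LYP-D3(BJ)/def2-SVP, in electronic energy: the two values count as about the same.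

With a second model of that solvent, the barrier, counted from the reactant at its lowest located minimum, moves by 0.3 kcal/mol on the way from the gas phase into the SMD (solvation model based on density) continuum model of acetonitrile, at B3LYP-D3(BJ)/def2-SVP, in electronic energy: the two values count as about the same.

Turning to the other solvent, the barrier, counted from the reactant at its lowest located minimum, moves by 0.1 kcal/mol on the way from the gas phase into a conductor-like polarizable continuum model of toluene, at B3LYP-D3(BJ)/def2-SVP, in electronic energy: the two values count as about the same.

With its second model, the barrier, counted from the reactant at its lowest located minimum, moves by 0.5 kcal/mol on the way from the gas phase into the SMD (solvation model based on density) continuum model of toluene, at B3LYP-D3(BJ)/def2-SVP, in electronic energy: the two values count as about the same.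

Where does the step lead?

The step has a reaction energy of -2.4 kcal/mol between the minima at the two ends of the path, in electronic energy at B3LYP-D3(BJ)/def2-SVP in the gas phase.

The step shows a reaction energy of -1.5 kcal/mol between the minima at the two ends of the path, in electronic energy at ωB97M-V/def2-TZVP//B3LYP-D3(BJ)/def2-SVP in the gas phase.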